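`CC[N:6]=[N+:8]=[N-:5].O=[N+]([O-])c1cccc([C:3]#[CH:7])c1`

Study notes, one azide and one alkyne. N6 of the azide carries the ethyl group, C3 of the alkyne carries the phenyl ring with its nitro group in the meta position, and C7 is the terminal alkyne carbon with its hydrogen: `CC[N:6]=[N+:8]=[N-:5].O=[N+]([O-])c1cccc([C:3]#[CH:7])c1>>CC[n:6]1[n:8][n:5][c:3](-c2cccc([N+](=O)[O-])c2)[cH:7]1`.

As drawn, from left to right, this step is a 1,3-dipolar cycloaddition of an azide to an alkyne.

Two new bonds form, N6-C7 and N5-C3. N8 stays between N6 and N5, so the product ring runs N6, N8, N5, C3, C7. In the product the ethyl group is still on N6 and the nitrophenyl ring is still on C3, and C7 stands between those two ring atoms. At the transition state the reacting atoms form a ring of five atoms.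

The forecaster reasoned that the nitro group would pull electron density out of the alkyne. It expected that pull to take a little off the barrier. It judged that a meta nitro group should act mainly by induction, which would keep the effect small. The forecaster reasoned that two pi bonds would be traded for two sigma bonds. It expected the new triazole ring to add to the energy released.

Now the height of the climb. For these notes, unless something else is named, barriers are counted from the separated molecules and given in electronic energy, in the gas phase, at ωB97M-V/def2-TZVP//B3LYP-D3(BJ)/def2-SVP. The climb to the saddle point comes out as a barrier of 19.0 kcal/mol at ωB97M-V/def2-TZVP//B3LYP-D3(BJ)/def2-SVP in the gas phase, in electronic energy, above the separated molecules. The blind forecast of 22.0 kcal/mol for the barrier in electronic energy above the separated molecules at ωB97M-V/def2-TZVP//B3LYP-D3(BJ)/def2-SVP in the gas phase came out 3.0 kcal/mol too high.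

The same saddle point can be quoted in several kinds of energy. Zero-point energy is the vibrational energy a molecule keeps even in its lowest vibrational state. With that term in, the calculation gives a barrier of 19.5 kcal/mol at ωB97M-V/def2-TZVP//B3LYP-D3(BJ)/def2-SVP in the gas phase, in electronic energy with zero-point energy, above the separated molecules. Enthalpy comes next, with a barrier of 19.3 kcal/mol at ωB97M-V/def2-TZVP//B3LYP-D3(BJ)/def2-SVP in the gas phase, in enthalpy, above the separated molecules.

Free energy is next in line. Its first form is a barrier of 31.4 kcal/mol at ωB97M-V/def2-TZVP//B3LYP-D3(BJ)/def2-SVP in the gas phase, in free energy (harmonic, 1 atm), above the separated molecules. Swapping the treatment of the low modes gives a barrier of 32.8 kcal/mol at ωB97M-V/def2-TZVP//B3LYP-D3(BJ)/def2-SVP in the gas phase, in free energy (low modes after Grimme, 1 atm), above the separated molecules. Back on the harmonic treatment, swapping the standard state gives a barrier of 29.5 kcal/mol at ωB97M-V/def2-TZVP//B3LYP-D3(BJ)/def2-SVP in the gas phase, in free energy (harmonic, 1 M), above the separated molecules.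

Next I hold the structures fixed and change the method. Level after level on the same structures (the saddle point and the minima on both sides, from B3LYP-D3(BJ)/def2-SVP), the barrier in electronic energy above the separated molecules in the gas phase reads 13.6 kcal/mol at B3LYP-D3(BJ)/def2-SVP, 18.8 kcal/mol at B3LYP/6-31G(d), 17.2 kcal/mol at M06-2X/6-31G(d), 19.0 kcal/mol at ωB97X-D/6-311+G(d,p) and 19.0 kcal/mol at ωB97M-V/def2-TZVP. In electronic energy in the gas phase, the change from B3LYP-D3(BJ)/def2-SVP to B3LYP/6-31G(d)//B3LYP-D3(BJ)/def2-SVP raises the barrier, counted from the separated molecules, by 5.2 kcal/mol.

Solvent comes last. The barrier, counted from the separated molecules, rises by 1.4 kcal/mol on the way from the gas phase into a conductor-like polarizable continuum model of acetonitrile, at B3LYP-D3(BJ)/def2-SVP, in electronic energy. Likewise, the barrier, counted from the separated molecules, moves by 0.9 kcal/mol on the way from the gas phase into a conductor-like polarizable continuum model of toluene, at B3LYP-D3(BJ)/def2-SVP, in electronic energy: the two values count as about the same.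

Last, where the step leads. The path shows a reaction energy of -73.0 kcal/mol at ωB97M-V/def2-TZVP//B3LYP-D3(BJ)/def2-SVP in the gas phase, in electronic energy, between the minima at the two ends of the path. The blind forecast of -62.0 kcal/mol for the reaction energy in electronic energy between the separate, relaxed molecules of the two sides at ωB97M-V/def2-TZVP//B3LYP-D3(BJ)/def2-SVP in the gas phase came out 15.6 kcal/mol too high.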